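As someone who has to make this ring, I start from what sits on each reacting atom. One partner is `C[CH-:7][NH+:9]=[CH2:8]`: C7 carries a methyl group, a hydrogen and the formal negative charge, N9 carries a hydrogen and the formal positive charge, and C8 is a methylene end tied to N9 by a double bond. The other partner is `C/[CH:2]=[CH:5]\N`: C2 carries a methyl group, C5 carries an amino group, and a double bond joins C2 to C5. Drawn as a whole, the reaction is `C[CH-:7][NH+:9]=[CH2:8].C/[CH:2]=[CH:5]\N>>C[CH:2]1[CH2:8][NH:9][CH:7](C)[CH:5]1N`.

The new bonds are C5-C7 and C2-C8. C7, N9 and C8 make a chain of three atoms, C2 and C5 make a pair, and the two new bonds close these into a ring of five atoms. C5-C2 drops to a single bond, and so does C8-N9. In the drawn product the amino group still sits on C5, the methyl groups still sit on C2 and C7, N9 holds its hydrogen, and both formal charges are gone.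

Three things are open for anyone planning this ring closure. Where along the path does the transition state lie? How high is the barrier? And do C5-C7 and C2-C8 change together or one after the other?

Energies are given in electronic energy at B3LYP-D3(BJ)/def2-SVP in the gas phase, unless something else is named, and a barrier is counted from the complex of the two partners. Throughout, bond orders are Wiberg bond orders in the IAO basis.

On the path, the thing to keep an eye on is the pair of gaps, C5 to C7 and C2 to C8. 26% into the stretch of the path in which the bonds change, the electronic energy at B3LYP-D3(BJ)/def2-SVP in the gas phase stands at 14.0 kcal/mol above the complex of the two partners; C5-C7 is 2.52 Å long (bond order 0.16), C2-C8 is 2.59 Å long (0.16).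

Next to look for is the top of the barrier. The transition state comes at 38% of the stretch of the path in which the bonds change. Judged by how far the bond changes have come, the transition state is early. The step carries a barrier in electronic energy above the complex of the two partners at B3LYP-D3(BJ)/def2-SVP in the gas phase that comes to 15.3 kcal/mol. Right beside it stands a barrier in electronic energy above the complex of the two partners at ωB97M-V/def2-TZVP//B3LYP-D3(BJ)/def2-SVP in the gas phase that comes to 14.1 kcal/mol.

Now set the two new bonds against each other. Along the path C2-C8 and C5-C7 change together. At the transition state, C2-C8 and C5-C7 are about equally far along.

What lengths and bond orders do C5-C7 and C2-C8 show toward the close of the stretch? 99% into the stretch of the path in which the bonds change, the electronic energy at B3LYP-D3(BJ)/def2-SVP in the gas phase stands at 36.5 kcal/mol below the complex of the two partners; C5-C7 is 1.70 Å long (bond order 0.91), C2-C8 is 1.70 Å long (0.92). At 99% of that stretch the path is not yet at its end: the energy there lies 10.7 kcal/mol above the minimum at the product end of the path. The calculation gives a -47.2 kcal/mol reaction energy in electronic energy between the minima at the two ends of the path at B3LYP-D3(BJ)/def2-SVP in the gas phase. On the same geometries the more reliable ωB97M-V/def2-TZVP gives this step a reaction energy of -58.8 kcal/mol.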